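`C/[N:7]=[N+:1](\C)[N-:2]C(=O)C(F)(F)F.FC(F)(F)[C:8]#[CH:4]>>C[N:7]1[N:1](C)[N:2](C(=O)C(F)(F)F)[C:8](C(F)(F)F)=[CH:4]1`

`C/[N:7]=[N+:1](\C)[N-:2]C(=O)C(F)(F)F.C[C:8]#[CH:4]>>C[N:7]1[N:1](C)[N:2](C(=O)C(F)(F)F)[C:8](C)=[CH:4]1`

Read from left to right, both reactions drawn here are of one class: each is a 1,3-dipolar cycloaddition of an azimine to an alkyne.

A single group separates the two structures: the trifluoromethyl member carries a trifluoromethyl group on C8 of the alkyne, and the methyl member carries a methyl group on that same atom. The azimine is the same molecule in both reactions, an open chain of three nitrogen atoms. N7 bears a methyl group and is joined by a double bond to N1, which bears another methyl group and the formal positive charge. N2 is joined to N1 by a single bond, holds the formal negative charge and bears a trifluoroacetyl group; the trifluoromethyl group inside that acyl group stands in both members and is not the group that varies. The alkyne is trifluoropropyne in the trifluoromethyl member and propyne in the methyl member. C4 is its terminal carbon and bears hydrogen; C8 is its internal carbon.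

In both reactions two bonds form, N7-C4 and N2-C8, and no drawn bond breaks outright. N7-N1 drops to a single bond, and the triple bond C4-C8 drops to a double bond. The varied group thus sits directly on C8, an atom that gains a bond. Each product is a five-membered ring of N7, N1, N2, C8 and C4, with three nitrogen atoms in a row and no formal charges. The methyl groups stay on N7 and N1, the trifluoroacetyl group stays on N2, and C4 keeps its hydrogen.

All barriers here are electronic energies in the gas phase; either member's barrier starts from the separated molecules; the geometries come from B3LYP-D3(BJ)/def2-SVP for both levels; two barriers that lie 1.0 kcal/mol or less apart count as too close to call. At M06-2X/def2-TZVP one finds a barrier of 12.7 kcal/mol for the trifluoromethyl member and of 14.2 kcal/mol for the methyl member: the two lie 1.5 kcal/mol apart, and the trifluoromethyl member has the lower barrier. At ωB97M-V/def2-TZVP the calculation gives 10.9 kcal/mol for the trifluoromethyl member and 12.7 kcal/mol for the methyl member, a gap of 1.8 kcal/mol with the trifluoromethyl member as the lower. From M06-2X/def2-TZVP to ωB97M-V/def2-TZVP the trifluoromethyl member's barrier moves by -1.8 kcal/mol and the methyl member's by -1.5 kcal/mol; the methyl member's barrier less the trifluoromethyl member's makes a gap of +1.5 kcal/mol before the change and of +1.8 kcal/mol after, a move of 0.3 kcal/mol. For the 570 pairs counted in this class, which 377 reactions make up, a gap moves by 0.4 kcal/mol in the median where a barrier moves by 1.0 kcal/mol (sizes alone), and by 0.8 kcal/mol or less in eight pairs of ten; among the 402 pairs with a called gap at M06-2X/def2-TZVP the order is the same at ωB97M-V/def2-TZVP for 358, the other way round for none and too close to call for 44; the count holds this pair too. If a further pair of this class is in question, the gap at M06-2X/def2-TZVP stands for the gap at ωB97M-V/def2-TZVP, give or take 0.8 kcal/mol in eight cases of ten; against a gap's 0.4 kcal/mol, a barrier's own median move is 1.0 kcal/mol: twice as much or more; the 0.8 kcal/mol comes from the spread of the gaps' moves and holds nothing of the error of either level. For this pair the gap's move is 0.3 kcal/mol: within the 0.8 kcal/mol of eight in ten; the order of the two holds, with the trifluoromethyl member the lower at M06-2X/def2-TZVP as at ωB97M-V/def2-TZVP.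

How often such an estimate holds was counted on some computed cases of the class; for further cases it may hold less often.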